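`C[C@@]1(c2ccccc2)C[C@@H:8]2[C:9](=O)[O:1][C@H:7]1[CH:2]=[CH:6]2>>O=[C:9]=[O:1].C[C@@]1(c2ccccc2)C[CH:8]=[CH:6][CH:2]=[CH:7]1`

`CC[C@]1(C)C[C@@H:8]2[C:9](=O)[O:1][C@H:7]1[CH:2]=[CH:6]2>>O=[C:9]=[O:1].CC[C@]1(C)C[CH:8]=[CH:6][CH:2]=[CH:7]1`

Taken from left to right as drawn, each of the two reactions is a retro-Diels-Alder loss of carbon dioxide from the bicyclic adduct of a 2-pyrone and an alkene.

The phenyl member and the ethyl member share every labelled atom, and the same bonds change in each of them. On the left-hand side stands one molecule, a bicycle with the bridgehead carbons C7 and C8. Three bridges of two atoms join these bridgeheads: O1 with the carbonyl carbon C9, the alkene carbons C2 and C6, and a methylene with a quaternary carbon. On the right-hand side stand two molecules: carbon dioxide and a six-membered carbon ring with two double bonds.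

Two bonds are gone on the right-hand side: C8-C9 and C7-O1. C9 and O1 end up in the carbon dioxide, where O1-C9 rises to a double bond. In the ring, C8-C6 rises to a double bond, C2-C7 rises to a double bond, and C6-C2 drops to a single bond.

The one group that is changed stands on the quaternary carbon, which also carries a methyl group: a phenyl group in the phenyl member, an ethyl group in the ethyl member. On the left-hand side that carbon is bonded to C7, which puts the group next to an atom whose bonds change; the methylene lies between it and C8. On the right-hand side the group stands at the same place in the ring, with C7 beside it, now one end of a double bond.

In the solvent model no structure is relaxed again: reactants and products stand as optimised in the gas phase; neither the kind of energy nor the level changes: each number is an electronic reaction energy at B3LYP-D3(BJ)/def2-SVP; two reaction energies within 1.0 kcal/mol of each other are too close to call; otherwise the more negative one is named as the lower; both reaction energies are defined alike: the difference between the separate, relaxed molecules of the two sides, with the left-hand side subtracted.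

Taken in the gas phase, the reaction energy is -4.4 kcal/mol in the phenyl member's case and -3.0 kcal/mol in the ethyl member's; the phenyl member's reaction energy is the lower of the two, by 1.4 kcal/mol.

For the reaction energy in a conductor-like polarizable continuum model of acetonitrile the calculation returns -0.5 kcal/mol for the phenyl member and 0.7 kcal/mol for the ethyl member; the two differ by 1.2 kcal/mol, with the phenyl member the lower.

Run the ethyl member's reaction forwards and the phenyl member's backwards, on paper: the energy of that exchange is the ethyl member's reaction energy less the phenyl member's.

From the gas phase to the conductor-like model of acetonitrile, +3.9 kcal/mol is the shift of the phenyl member's reaction energy and +3.7 kcal/mol that of the ethyl member's; the difference was +1.4 kcal/mol and becomes +1.2 kcal/mol: a change of 0.2 kcal/mol.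

For this class the count runs over 107 pairs, which draw on 109 reactions: the median sizes are 3.6 kcal/mol for the shift of a reaction energy and 0.5 kcal/mol for the change of a difference; in eight pairs out of ten the change stays at 0.9 kcal/mol or less; 50 pairs can be ranked in the gas phase, and in the conductor-like model of acetonitrile the ranking is unchanged in 41, reversed in none and lost, as too close, in 9; this pair is one of the pairs counted for the class.

On a further pair from this class, the difference in the gas phase serves as the estimate in the conductor-like model of acetonitrile, to within 0.9 kcal/mol eight times out of ten; the lower member stays the lower in 41 of 50 pairs that can be ranked; one reaction energy alone shifts by 3.6 kcal/mol in the median, at least double the 0.5 kcal/mol of a difference; what is measured is the change of medium, not the error of the continuum model.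

This pair: a change of 0.2 kcal/mol in the difference, within the 0.9 kcal/mol that covers eight pairs in ten; the phenyl member stays the lower member, in the gas phase and in the conductor-like model of acetonitrile.

How often such an estimate holds was counted on some computed cases of the class; for further cases it may hold less often.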